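Drawn as `COC(=O)C[C:7](=[CH2:8])[CH2:9][O:1][C:3]#[N:4]>>COC(=O)C[C:7]([CH2:8][N:4]=[C:3]=[O:1])=[CH2:9]`, the substrate has a cyano group on O1, with C3 triple-bonded to N4, and O1 is joined to the methylene C9. C9 sits on C7, which also carries the terminal methylene C8 through a double bond and a side arm ending in the methyl ester group. On the right, N4 is bonded to C8, and C3 stands between N4 and O1 in an isocyanate group. The drawing demands that N4-C8 forms and O1-C9 breaks. C7-C8 drops to a single bond, C3-N4 drops to a double bond, C9-C7 rises to a double bond, and C3-O1 rises to a double bond. The reacting atoms form a ring of six atoms at the transition state.

As drawn, from left to right, this step is a [3,3]-sigmatropic rearrangement of an allylic cyanate or thiocyanate to an isocyanate or isothiocyanate.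

The forecaster reasoned that a cyano group on oxygen would be a poor arrangement of the three atoms. It reasoned that a carbon double-bonded to both nitrogen and oxygen would be the preferred isomer. The migration of the alkene should add or remove little stability, since both alkenes would be 1,1-disubstituted. From the structures one would expect a strongly downhill step. The forecaster argued that the cyano carbon would weaken the oxygen-carbon bond by pulling on the oxygen. It thought the lone pair on N4 would be accessible. It expected this shift to be easier than all-carbon analogues.

A convention comes first: what follows is electronic energy at ωB97M-V/def2-TZVP on geometries from B3LYP-D3(BJ)/def2-SVP in the gas phase, with each barrier counted from the reactant at its lowest located minimum, wherever nothing else is named. The calculation finds a 21.1 kcal/mol barrier at ωB97M-V/def2-TZVP//B3LYP-D3(BJ)/def2-SVP in the gas phase, in electronic energy, above the reactant at its lowest located minimum. The blind forecast of 21.0 kcal/mol for the barrier in electronic energy above the reactant at its lowest located minimum at ωB97M-V/def2-TZVP//B3LYP-D3(BJ)/def2-SVP in the gas phase proved 0.1 kcal/mol too low, which counts as a hit.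

The first correction is the zero-point term, which brings a 20.1 kcal/mol barrier at ωB97M-V/def2-TZVP//B3LYP-D3(BJ)/def2-SVP in the gas phase, in electronic energy with zero-point energy, above the reactant at its lowest located minimum. The enthalpy of activation is the heat content of the transition state minus that of the reactant, with zero-point and thermal energy counted in both. Next comes a 19.6 kcal/mol barrier at ωB97M-V/def2-TZVP//B3LYP-D3(BJ)/def2-SVP in the gas phase, in enthalpy, above the reactant at its lowest located minimum. The step then shows a 22.1 kcal/mol barrier at ωB97M-V/def2-TZVP//B3LYP-D3(BJ)/def2-SVP in the gas phase, in free energy (harmonic, 1 atm), above the reactant at its lowest located minimum. The treatment of the low modes brings a 21.1 kcal/mol barrier at ωB97M-V/def2-TZVP//B3LYP-D3(BJ)/def2-SVP in the gas phase, in free energy (low modes after Grimme, 1 atm), above the reactant at its lowest located minimum. The change of standard state comes last, with a 22.1 kcal/mol barrier at ωB97M-V/def2-TZVP//B3LYP-D3(BJ)/def2-SVP in the gas phase, in free energy (harmonic, 1 M), above the reactant at its lowest located minimum. Its counterpart is a 21.1 kcal/mol barrier at ωB97M-V/def2-TZVP//B3LYP-D3(BJ)/def2-SVP in the gas phase, in free energy (low modes after Grimme, 1 M), above the reactant at its lowest located minimum.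

Each of these counts starts from the same zero. The path itself begins at a minimum of its own, and from there the calculation has a 20.1 kcal/mol barrier at ωB97M-V/def2-TZVP//B3LYP-D3(BJ)/def2-SVP in the gas phase, in electronic energy, above the minimum at the reactant end of the path.

The path has a -25.8 kcal/mol reaction energy at ωB97M-V/def2-TZVP//B3LYP-D3(BJ)/def2-SVP in the gas phase, in electronic energy, between the minima at the two ends of the path. The step also shows a -29.4 kcal/mol reaction energy at B3LYP-D3(BJ)/def2-SVP in the gas phase, in electronic energy, between the minima at the two ends of the path. The same step comes with a -25.1 kcal/mol reaction energy at ωB97M-V/def2-TZVP//B3LYP-D3(BJ)/def2-SVP in the gas phase, in electronic energy, between the reactant and the product, each at its lowest located minimum. The blind forecast of -26.0 kcal/mol for the reaction energy in electronic energy between the reactant and the product, each at its lowest located minimum at ωB97M-V/def2-TZVP//B3LYP-D3(BJ)/def2-SVP in the gas phase proved 0.9 kcal/mol too low, which counts as a hit.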